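Question: how does `C=NO` add to `[H]/N=N\N=C` to give `C=NN(N)[N+](=C)[O-]`, in what sequence do the bonds change, and how high is the barrier?

Start from the drawn structures. In the labelled oxime `[OH:8][N:1]=[CH2:5]`, the nitrogen N1 is doubly bonded to the methylene carbon C5 and singly bonded to O8, and O8 carries the hydrogen H8. In the partner `[H]/[N:6]=[N:2]\N=C`, the terminal nitrogen N6 carries one hydrogen and is doubly bonded to N2, and N2 is joined on its other side to the nitrogen of a methylene imine group. In the product `C=N[N:2]([N+:1]([O-:8])=[CH2:5])[NH2:6]`, N1 is bonded to N2 and carries a formal positive charge, O8 has a formal negative charge, and N6 holds two hydrogens. Three changes can be read from this. N1-N2 forms. H8-N6 forms. O8-H8 breaks. The drawing also shows that N2-N6 drops to a single bond. The atoms N1, N2, N6, H8 and O8 make up the ring of five atoms at the transition state.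

What would one expect from the structures alone? The forecaster reasoned that the lone pair on N1 would attack N2 and push electron density onto N6. It reasoned that H8 would leave O8 only afterwards, in a quick closing motion. The heavy-atom bond was therefore expected to change before the oxygen-hydrogen bond, and the path was expected to run in two stages over one saddle. The forecaster judged the charge-separated product to be high in energy, so the transition state should be late. To the forecaster, the weak nucleophile, the charge-separated product and the small ring for the proton relay should together make the barrier a demanding one.

Now the path itself, from the reactant end. Two conventions come in here. On energies, unless something else is named, an energy here is an electronic energy at B3LYP-D3(BJ)/def2-SVP in the gas phase, and a barrier is counted from the complex of the two partners. On the bonds, by bond order is meant the Wiberg bond order in the IAO basis, by charge the IAO charge.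

At the reactant end of the stretch, look at where H8 stands between O8 and N6, and at the gap between the two nitrogens: 1% into the stretch of the path in which the bonds change, the electronic energy at B3LYP-D3(BJ)/def2-SVP in the gas phase stands at 13.2 kcal/mol above the complex of the two partners; N1-N2 is 2.36 Å long (bond order 0.07), H8-N6 is 1.71 Å long (0.13), O8-H8 is 1.00 Å long (0.73).

Where on this stretch does the saddle lie? In the calculation, the transition state comes at 26% of the stretch of the path in which the bonds change. Its character: the blind forecast that the transition state would be late does not hold: judged by how far the bond changes have come, the transition state is central.

Which of the bonds is further along there? At the transition state, N1-N2 is less advanced than O8-H8, and H8-N6 and O8-H8 are about equally far along at the transition state. Followed over the whole stretch, along the path H8-N6 and O8-H8 change together. For the sequence of proton and nitrogen-nitrogen bond, the blind forecast that N1-N2 would change before O8-H8 along the path does not hold: along the path O8-H8 changes before N1-N2. The forecast that the path would run in two stages does not hold: the path has a single stage.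

How high is the top? The computed path passes over a barrier of 24.5 kcal/mol in electronic energy above the complex of the two partners at B3LYP-D3(BJ)/def2-SVP in the gas phase. A single-point energy on the same geometries yields a barrier of 38.7 kcal/mol in electronic energy above the complex of the two partners at ωB97M-V/def2-TZVP//B3LYP-D3(BJ)/def2-SVP in the gas phase. Regarding the height, the blind forecast of 27.0 kcal/mol for the barrier in electronic energy above the complex of the two partners at B3LYP-D3(BJ)/def2-SVP in the gas phase was 2.5 kcal/mol too high.

What remains is the product end, where the thing to look at is the nitrogen-nitrogen distance and the place of the former H8 on N6: 99% into the stretch of the path in which the bonds change, the electronic energy at B3LYP-D3(BJ)/def2-SVP in the gas phase stands at 8.6 kcal/mol above the complex of the two partners; N1-N2 is 1.63 Å long (bond order 0.69), H8-N6 is 1.02 Å long (0.90), O8-H8 is 2.38 Å long (0.01).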